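Which bonds have to be made and broken in `CC[N+:6](=[CH2:1])[O-:5].NC(=O)[CH:9]=[CH2:8]>>CC[N:6]1[CH2:1][C@@H:9](C(N)=O)[CH2:8][O:5]1`?

The step drawn here, read from left to right, is a 1,3-dipolar cycloaddition of a nitrone to an alkene.

Two bonds form, C1-C9 and O5-C8. No bond breaks outright. C1-N6 drops to a single bond, and C9-C8 drops to a single bond.

What does the nitrone bring? The nitrone `[CH2:1]=[N+:6]([O-:5])CC` offers three reacting atoms in a row: C1, N6 and O5. C1 is a methylene end, bearing two hydrogens and double-bonded to N6. N6 carries the formal positive charge and an ethyl group. O5, singly bonded to N6, carries the formal negative charge.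

What does the alkene bring? The alkene `[CH2:8]=[CH:9]C(N)=O` offers two reacting atoms, C9 and C8, joined by the double bond. C8 is a methylene end with two hydrogens. C9 bears one hydrogen and a primary amide group, attached through its carbonyl carbon.

Which end meets which? C1 of the nitrone bonds to C9, the carbon with the amide group, and O5 bonds to C8, the methylene end of the alkene.

What is new in the product? The product `CC[N:6]1[CH2:1][C@@H:9](C(N)=O)[CH2:8][O:5]1` contains a saturated ring of five atoms, closed by the two new bonds and running N6, C1, C9, C8, O5. The formal charges on N6 and O5 are gone. C9 is now a stereocentre, with the configuration as drawn, and still bears the amide group.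

What shape does the transition state take? It is exo, with the amide's carbonyl group s-trans to the C9-C8 double bond, and at the saddle point the reacting atoms form a ring of five atoms.

On geometries from B3LYP-D3(BJ)/def2-SVP throughout: electronic energies in the gas phase, with barriers from the separated molecules.

The barrier of this step: 13.2 kcal/mol at B3LYP/def2-SVP; 5.7 kcal/mol at B3LYP-D3(BJ)/def2-SVP; the move, -7.5 kcal/mol. Its class, 299 steps computed alike, has a median of -8.6 kcal/mol for that change, with eight of ten from -10.1 kcal/mol to -7.3 kcal/mol: this step lies inside that span. The barrier at B3LYP/def2-SVP with the class's median added came within 1.5 kcal/mol of the barrier at B3LYP-D3(BJ)/def2-SVP in eight of ten or more of these steps: allow for as much on a next step of the class. On this step itself 13.2 kcal/mol with the median added gives 4.6 kcal/mol, 1.1 kcal/mol from the 5.7 kcal/mol at B3LYP-D3(BJ)/def2-SVP: within that allowance.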